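Student: How high is the barrier when `C=COC/C=C\Cl` rearranges to `C=C[C@H](Cl)CC=O`, and what does the transition state look like?

Let me start with what a forecaster could see and what was hidden. Someone was shown only the two structures, the bonds that change and the method to be used. Of the calculation itself that person saw nothing.

The structures say this much. With labels the reaction is `Cl/[CH:2]=[CH:1]\[CH2:8][O:5][CH:9]=[CH2:7]>>Cl[C@H:2]([CH2:7][CH:9]=[O:5])[CH:1]=[CH2:8]`. The chain runs from C7 through C9, O5, C8 and C1 to C2, and C2 carries the chlorine. C7-C2 forms and O5-C8 breaks. C9-O5 rises to a double bond, and so does C8-C1. C7-C9 drops to a single bond, and C1-C2 does the same. At the transition state the reacting atoms form a ring of six atoms in a chair shape.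

Now the reasoning. The forecaster reasoned that the vinyl side carries no substituent that would speed the step. The only substituent is the chlorine on C2, and the forecaster thought that the cis double bond would put it in a costly position in the chair. It reasoned that the lone pairs of the chlorine would give only slight electronic help. The barrier was therefore expected to lie close to that of the unsubstituted parent or somewhat above it. For the geometry, the forecaster expected the breaking of the carbon-oxygen bond to run somewhat ahead of the making of the carbon-carbon bond. The oxygen bond should be clearly stretched, and the new carbon bond should still be long. The forecaster thought that the chlorine would push that distance out a little further. Neither bond was expected to be near its product value or untouched, so the forecaster concluded that the transition state would be central.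

Then the calculation, beginning with the geometry. The new bond comes out with C7-C2 measuring 2.36 Å at the transition state, and it ends with C7-C2 measuring 1.53 Å at the product end of the path. The blind forecast of 2.30 Å for C7-C2 at the transition state came out 0.06 Å too short, which counts as a hit. The ether bond starts with O5-C8 measuring 1.42 Å at the reactant end of the path and the optimised saddle point has O5-C8 measuring 1.94 Å at the transition state. On this second distance, the forecast of 1.95 Å for O5-C8 came out 0.01 Å too long, which counts as a hit.

Before any energy, a word on conventions: the level is ωB97X-D/def2-TZVP//B3LYP-D3(BJ)/def2-SVP in the gas phase and the energies are given in free energy (harmonic, 1 atm), unless something else is named; a barrier is counted from the reactant at its lowest located minimum. The climb comes out as a barrier of 37.3 kcal/mol in free energy (harmonic, 1 atm) above the reactant at its lowest located minimum at ωB97X-D/def2-TZVP//B3LYP-D3(BJ)/def2-SVP in the gas phase. The blind forecast of 31.0 kcal/mol for the barrier in free energy (harmonic, 1 atm) above the reactant at its lowest located minimum at ωB97X-D/def2-TZVP//B3LYP-D3(BJ)/def2-SVP in the gas phase came out 6.3 kcal/mol too low.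

What remains is how far the bonds have come. For that, charges are IAO charges and bond orders are Wiberg bond orders in the IAO basis, at B3LYP-D3(BJ)/def2-SVP. Individually, C7-C2 has made 31% of its change in bond order at the transition state, while O5-C8 has made 55% of its change in bond order. Over both, the two forming and breaking bonds have made 43% of their change in bond order on average. As to where the saddle point lies along the path, the blind forecast that the transition state would be central holds: the transition state is central.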